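`[CH2:3]=[S+:2][O-:8].C/[CH:7]=[CH:9]\CO`

One group is all that separates the two reactions in front of you. It stands on C9 of the alkene: a hydroxymethyl group in `C/[CH:7]=[CH:9]\CO`, a 3,5-difluorophenyl group in `C/[CH:7]=[CH:9]\c1cc(F)cc(F)c1`. Everything else stays put, including the methyl group on C7 and the partner, `[CH2:3]=[S+:2][O-:8]`, with C3 and O8 at its two ends and S2 in the middle. Write the hydroxymethyl case out in full: `[CH2:3]=[S+:2][O-:8].C/[CH:7]=[CH:9]\CO>>C[C@H:7]1[CH2:3][S:2][O:8][C@H:9]1CO`. What has to happen? C3-C7 forms and O8-C9 forms, C3-S2 drops to a single bond and C7-C9 drops to a single bond. Trace the atoms round: C3, S2, O8, C9, C7, and back to C3, a ring of five atoms. The 3,5-difluorophenyl case gives the same ring: `[CH2:3]=[S+:2][O-:8].C/[CH:7]=[CH:9]\c1cc(F)cc(F)c1>>C[C@H:7]1[CH2:3][S:2][O:8][C@H:9]1c1cc(F)cc(F)c1`. Where does the change sit, then? On C9, an atom that gains a bond in this step.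

That leaves you with some open questions. How high is the barrier in each member? How far has each new bond come at the transition state? What charge sits on O8, the oxygen heading for the changed carbon? Where does the step end?

Take the barrier to begin with. Here the level is ωB97M-V/def2-TZVP//B3LYP-D3(BJ)/def2-SVP in the gas phase, energies are told in electronic energy and a barrier is measured from the separated molecules, save where something else is named. Each member's transition state is the exo one; the endo paths are not compared here. Going from the hydroxymethyl member to the 3,5-difluorophenyl member raises the barrier in electronic energy above the separated molecules at ωB97M-V/def2-TZVP//B3LYP-D3(BJ)/def2-SVP in the gas phase by 6.5 kcal/mol, from 15.2 kcal/mol to 21.7 kcal/mol.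

Now put yourself at the two transition states, and keep in mind that C9 is where the group stands. Charges are IAO charges and bond orders are Wiberg bond orders in the IAO basis, at B3LYP-D3(BJ)/def2-SVP. Whereabouts on the path are they? The transition state is early in both members.

The bond to ask about at the changed atom is O8-C9, and then comes C3-C7, at the other end of the alkene. How far has each come, and what do the carbons carry? The two members are about the same in the share of its change in bond order that C3-C7 has made, the share of its change in bond order that O8-C9 has made, the charge on C3, the charge on C7 and the charge on C9, all at the transition state. And inside the 3,5-difluorophenyl member, how do the two new bonds stand to each other? At the transition state of the 3,5-difluorophenyl member, C3-C7 is further along than O8-C9.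

Now the oxygen. O8 carries the negative formal charge in the drawn partner, and it is the atom that meets C9. Do the two members differ there? The charge on O8 at the transition state of the 3,5-difluorophenyl member, -0.72 e, is more positive than that at the transition state of the hydroxymethyl member, -0.75 e.

Then the far end of the path. Each product holds the ring you just traced, `C[C@H:7]1[CH2:3][S:2][O:8][C@H:9]1CO` and `C[C@H:7]1[CH2:3][S:2][O:8][C@H:9]1c1cc(F)cc(F)c1`, with the varied group still on C9. What reaction energy does each member come to? The reaction energy in electronic energy between the separate, relaxed molecules of the two sides at ωB97M-V/def2-TZVP//B3LYP-D3(BJ)/def2-SVP in the gas phase for the hydroxymethyl member, -41.1 kcal/mol, is lower than that for the 3,5-difluorophenyl member, -36.6 kcal/mol.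

One more comparison for you to set beside the barriers you started from: the barrier in electronic energy above the separated molecules at B3LYP-D3(BJ)/def2-SVP in the gas phase for the hydroxymethyl member, 4.0 kcal/mol, is lower than that for the 3,5-difluorophenyl member, 10.1 kcal/mol.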